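The forecaster's opening thought went to one group in this drawing, the trifluoromethyl group: `COc1cccc([C:7]#[N+:1][O-:5])c1.FC(F)(F)[C:4]#[CH:6]>>COc1cccc(-[c:7]2[n:1][o:5][c:4](C(F)(F)F)[cH:6]2)c1`. The step drawn here, read from left to right, is a 1,3-dipolar cycloaddition of a nitrile oxide to an alkyne. Partner A is `COc1cccc([C:7]#[N+:1][O-:5])c1`, which bears N1, O5 and C7, and partner B is `[CH:6]#[C:4]C(F)(F)F`, which bears C4 and C6.

Read the drawing with care. C7 of partner A carries the methoxy-substituted aryl ring, and C4 of partner B carries the trifluoromethyl group. C7-C6 forms and O5-C4 forms, and the product holds a ring of five atoms.

What can be said from the structures alone? The forecaster reasoned that the trifluoromethyl group should make the alkyne electron-poor. It expected the filled orbital of the nitrile oxide to meet the empty orbital of the alkyne as the main frontier pairing. The forecaster argued that this pairing should bring the barrier down from that of a plain alkyne. It judged the methoxy group too remote to change the barrier much. The forecaster pictured two linear partners that would need little distortion to reach the transition state, and it expected that to keep the barrier down. The forecaster concluded with a single figure for the barrier above the separated molecules. It expected the larger orbital coefficients to lie on C7 and C6, but it was mistaken about C7, since the filled frontier orbital of a nitrile oxide is larger on the oxygen. The forecaster reasoned that those coefficients should fix the length of each forming contact at the transition state. The forecaster concluded that the transition state should sit early because it expected a strongly exothermic step with both bonds still long.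

Each of those claims needs a number of its own, so the questions now go to the calculation. Does the path pass through one saddle point, or does it stop at an intermediate on the way? Along the path the bonds change in one stage. How close do the frontier orbitals of the two partners stand in energy? The gap from the HOMO of partner A to the LUMO of partner B at B3LYP-D3(BJ)/def2-SVP, 6.1 eV, is smaller than the gap from the HOMO of partner B to the LUMO of partner A at B3LYP-D3(BJ)/def2-SVP, 7.5 eV.

An energy means nothing definite until its terms are fixed. The level is ωB97X-D/def2-TZVP//B3LYP-D3(BJ)/def2-SVP in the gas phase, the energies are given in electronic energy and a barrier is counted from the separated molecules, unless something else is named. How much does the whole step give up, from the separate molecules to the finished ring? The calculation arrives at a reaction energy of -83.8 kcal/mol at ωB97X-D/def2-TZVP//B3LYP-D3(BJ)/def2-SVP in the gas phase, in electronic energy, between the separate, relaxed molecules of the two sides.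

Now the height of the climb, and a sceptic asks what it depends on. Does the medium move it? For acetonitrile, the barrier, counted from the separated molecules, moves by 0.2 kcal/mol on the way from the gas phase into the SMD (solvation model based on density) continuum model of acetonitrile, at B3LYP-D3(BJ)/def2-SVP, in electronic energy: the two values count as about the same. For toluene, the barrier, counted from the separated molecules, moves by 0.7 kcal/mol on the way from the gas phase into the SMD (solvation model based on density) continuum model of toluene, at B3LYP-D3(BJ)/def2-SVP, in electronic energy: the two values count as about the same. Does the method move it? Level after level on the same structures (the saddle point and the minima on both sides, from B3LYP-D3(BJ)/def2-SVP), the barrier in electronic energy above the separated molecules in the gas phase reads 8.9 kcal/mol at B3LYP-D3(BJ)/def2-SVP, 7.2 kcal/mol at B3LYP-D3(BJ)/6-31G(d), 13.8 kcal/mol at M06-2X/6-311+G(d,p), 13.9 kcal/mol at ωB97X-D/6-311+G(d,p) and 15.2 kcal/mol at ωB97X-D/def2-TZVP. The blind forecast of 11.0 kcal/mol for the barrier in electronic energy above the separated molecules at ωB97X-D/def2-TZVP//B3LYP-D3(BJ)/def2-SVP in the gas phase lies 4.2 kcal/mol under the calculated value.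

Next comes the geometry of the saddle point, one contact at a time. How far apart stand the two carbon atoms? The optimised structure has a C7-C6 distance of 2.22 Å at the transition state. The forecast of 2.20 Å for C7-C6 is 0.02 Å shorter than the calculated value and counts as a hit. And the oxygen end of the dipole? Here the structure shows an O5-C4 distance of 2.30 Å. The forecast of 2.35 Å for O5-C4 is 0.05 Å longer than the calculated value and counts as a hit. What do these contacts become in the finished ring? The path ends with a C7-C6 distance of 1.44 Å at the product end of the path and an O5-C4 distance of 1.34 Å.

What remains to be asked is how much bond stands at those distances. Bond orders are Wiberg bond orders in the IAO basis and charges are IAO charges, at B3LYP-D3(BJ)/def2-SVP. At the saddle point the new contacts carry a C7-C6 bond order of 0.26 at the transition state and an O5-C4 bond order of 0.19. Beside them stand an N1-O5 bond order of 1.44, a C7-N1 bond order of 2.09 and a C6-C4 bond order of 2.61. How far is that along the road to the ring? C7-C6 has covered 21% of the way to its product bond order, and O5-C4 has covered 16% of the way to its product bond order. On average the two forming bonds stand at 19% of their change in bond order. The blind forecast that the transition state would be early holds: the saddle point is early.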